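In `Cl[C:8]#[N+:2][O-:1].C[C:9](C)=[CH:7]c1ccccc1>>C[C:9]1(C)[C:8](Cl)=[N:2][O:1][C@@H:7]1c1ccccc1`, no drawn bond has to be broken, and the bonds to be made are C8-C9 and O1-C7. As drawn, from left to right, this step is a 1,3-dipolar cycloaddition of a nitrile oxide to an alkene. The nitrile oxide `[O-:1][N+:2]#[C:8]Cl` has a chain that runs from O1, with a formal negative charge, through N2, with a formal positive charge, to C8, which carries the chlorine atom and is joined to N2 by a triple bond. The alkene `C[C:9](C)=[CH:7]c1ccccc1` has its double bond between C9 and C7; C9 carries two methyl groups, and C7 carries one hydrogen atom and a phenyl ring. C9-C7 drops to a single bond. C8-N2 is drawn as a double bond in the product, which has no formal charges. The product `C[C:9]1(C)[C:8](Cl)=[N:2][O:1][C@@H:7]1c1ccccc1` contains a five-membered ring of O1, N2, C8, C9 and C7. In that ring, C9 carries both methyl groups and stands between C8 and C7, and the phenyl ring stands on C7, next to O1. C7 is drawn as a stereocentre of one configuration. Barriers are told in electronic energy, at B3LYP-D3(BJ)/def2-SVP; the zero of every barrier is the separated molecules; no structure was relaxed in a solvent model: each such model acts on the gas-phase geometries as they are. The barrier of this step is 5.2 kcal/mol in the gas phase, 5.9 kcal/mol in a conductor-like polarizable continuum model of toluene, a shift of +0.7 kcal/mol with the change of medium. Across the 1,540 steps counted in this class, eight of ten shifts lie from +0.5 kcal/mol to +1.5 kcal/mol, around a median of +0.9 kcal/mol; this step belongs to those counted and lies within that span. For a further step that belongs to this class, to get the barrier in the conductor-like model of toluene, add 0.9 kcal/mol to the one in the gas phase; the margin on that is 0.6 kcal/mol, the span's greatest distance from the median; no error of a continuum model is in that margin, only the spread of the shift; the margin of this class is larger than half of its median shift (0.6 kcal/mol against 0.9 kcal/mol): in eight of ten counted steps the barrier shifts the same way, by +0.5 kcal/mol at one end and +1.5 kcal/mol at the other. This step's barrier by the rule is 5.2 kcal/mol plus 0.9 kcal/mol, which is 6.1 kcal/mol, and the calculation in the conductor-like model of toluene has 5.9 kcal/mol, a distance of 0.2 kcal/mol, inside the margin; the barrier in the gas phase, left as it is, lies 0.7 kcal/mol from the value computed in the conductor-like model of toluene.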